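A: How high is the barrier for this step?

B: Take the drawing first. `Cc1cc2c(cc1C)[C:7](=[O:5])CS[C@H]2C(=O)Nc1cccnc1.[MnH:3]<-1<-2(<-[P:1](C(C)C)(CC[NH:8]1CC[P:6]2(C(C)C)C(C)C)C(C)C)(<-[C-]#[O+])<-[C-]#[O+]>>Cc1cc2c(cc1C)[C@@H:7]([O-:5])CS[C@H]2C(=O)Nc1cccnc1.[Mn+:3]<-1<-2(<-[NH:8](CC[P:6]2(C(C)C)C(C)C)CC[P:1]1(C(C)C)C(C)C)(<-[C-]#[O+])<-[C-]#[O+]`. The source of structures and energies is OrbMol v2, a neural network potential.

A: What sits on the metal?

B: The ligands of Mn3 at the start include two carbon monoxide ligands and an amine pincer with two diisopropylphosphino arms. H3 also sits on Mn3 as a hydride, and H8 sits on N8 of the pincer. An arrow in the drawing is a bond whose two electrons come from the ligand. The other molecule is a ketone: C7 carries O5 in a six-membered ring that also holds a sulfur atom and is fused to a benzene ring bearing two methyl groups. A ring carbon beside the sulfur carries an amide ending in a pyridine ring. The two molecules make up a single complex at the start.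

A: What happens in the step?

B: The change drawn is a hydride transfer from manganese to a carbonyl carbon, which gives an ion pair. As drawn, C7-H3 forms, and Mn3-H3 breaks. The step ends at an ion pair, in which O5 is held by H8 on N8. The complex was computed as a singlet throughout.

A: And the forecast?

B: The forecaster saw the structures, the type of step, the method and a remark on the start, but no number. The forecaster judged H3 fairly hydridic, pulled by the strongly accepting carbonyl ligand across the metal and pushed by the electron-rich pincer, and it expected a modest barrier. It reasoned that conjugation with the methyl-enriched ring cost C7 some electrophilicity, while the single methylene beside C7 left access easy. It took H8 as the main hydrogen-bond donor to the developing alkoxide, and it allowed that the amide hydrogen of the side chain might reach O5 as well. It judged that separating charge in the gas phase was costly, but that the ions stayed in contact, which made the step only mildly uphill. It assumed that the partners already formed a hydrogen-bonded complex at the start, which left no credit to take off the barrier. It concluded that an uphill step had a somewhat late saddle point, with the bond from C7 to H3 well formed and the bond from Mn3 to H3 stretched.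

A: And the energies?

B: OrbMol v2 approximates ωB97M-V/def2-TZVPD, and a small network taught at that level on similar steps corrected the electronic energies. Electronic energies hold no zero-point energy, while a hydrogen moves in this step. The scale is gas-phase electronic energy, from the first minimum. The step passes through a saddle point 11.3 kcal/mol above the start. One conformer and arrangement of the partners was followed, and a lower one may exist. On the barrier the forecaster offered 12.0 kcal/mol, which is 0.7 kcal/mol too high. The second minimum sits 6.4 kcal/mol above the first, which leaves an activation barrier of 4.9 kcal/mol for the way back. On the end minus the start the forecaster named 6.0 kcal/mol, which is 0.4 kcal/mol too low.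

A: What do the bonds do at the top?

B: C7-H3 reads 1.63 Å at the top. For C7-H3 at the transition state the forecast came to 1.55 Å, 0.08 Å too short. Mn3-H3 measures 1.75 Å at the top. The guess for Mn3-H3 in the transition structure, 1.76 Å, lay 0.01 Å too long. The angle Mn3-H3-C7 measures 142° at the top. At the top O5···H8 is 2.06 Å, and N8-H8 is 1.02 Å at the top. O5-C7 is 1.25 Å at the top. Mn3-N8 is 2.13 Å at the top, and at the top Mn3-P1 stands at 2.29 Å. At the top Mn3-P6 is 2.35 Å.

A: And at the two ends of the step?

B: No bond lengths are given for the start and the end, as too few were checked. At the end H3 still bridges to Mn3, though no bond is drawn.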